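I start from what the drawing gives me: `[H]/N=C(C)\[C:4](C[CH2:2][CH2:6][NH2:5])=[N:9]/[H]>>[H]/N=C(/C)[C:4]1([NH2:9])C[CH2:2]1.[NH:5]=[CH2:6]`

C4 carries the imine nitrogen N9. C4 also carries a neighbouring carbon with a second imine and a methyl group. Its third substituent is a chain. That chain runs from C4 through an unlabelled methylene to C2, on to C6, and ends at the amino nitrogen N5. H5 sits on N5. So the amino group and the imine at C4 belong to one molecule.

Now I read the product side. One product is `[H]/N=C(/C)[C:4]1([NH2:9])C[CH2:2]1`, the other is `[CH2:6]=[NH:5]`. C2-C4 forms, and together with the unlabelled methylene it closes a three-membered ring. N9-H5 forms, so N9 ends up as an amino nitrogen on C4. C6-C2 breaks. N5-H5 breaks. C6-N5 rises to a double bond, and C4-N9 drops to a single bond. That makes two bonds formed and two broken. At the transition state C2, C4, N9, H5, N5 and C6 make a ring of six atoms.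

I want the expectations on the table ahead of any number. The forecaster reasoned that a carbon-carbon single bond had to be cut here and a three-membered ring had to close. The forecaster concluded that the barrier would sit well above ordinary pericyclic shifts. The forecaster judged that the reaction would be clearly uphill, and that the transition state would resemble the products. It reasoned that C2-C4 would already be short there, and that C6-C2 would be substantially stretched, which would make the transition state late. The forecaster thought the hydrogen motion would be the easiest coordinate. It reasoned that N5-H5 would lengthen first, and that the costly rupture of C6-C2 would trail behind. It reasoned that the hydrogen transfer and the carbon shifts were coupled through the same six-atom ring, so the path should run in one stage.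

Those are my four points to test. Now I walk the path from the reactant end, and I fix two conventions for the walk. The level is B3LYP-D3(BJ)/def2-SVP in the gas phase and the energies are given in electronic energy, unless something else is named; a barrier is counted from the minimum at the reactant end of the path. By bond order is meant the Wiberg bond order in the IAO basis, by charge the IAO charge.

I begin near the reactant end of the stretch. I want C2-C4, N9-H5, C6-C2 and N5-H5 in one view, with the energy beside them. 2% into the stretch of the path in which the bonds change, the electronic energy at B3LYP-D3(BJ)/def2-SVP in the gas phase stands at 14.6 kcal/mol above the minimum at the reactant end of the path; C2-C4 is 2.35 Å long (bond order 0.02), N9-H5 is 1.82 Å long (0.08), C6-C2 is 1.72 Å long (0.93), N5-H5 is 1.02 Å long (0.84).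

Next I go straight to the top of the climb. How high is it? The climb comes out as a barrier of 68.9 kcal/mol in electronic energy above the minimum at the reactant end of the path at B3LYP-D3(BJ)/def2-SVP in the gas phase. Beside it stands a barrier of 78.5 kcal/mol in electronic energy above the minimum at the reactant end of the path at ωB97M-V/def2-TZVP//B3LYP-D3(BJ)/def2-SVP in the gas phase. The blind forecast of 52.0 kcal/mol for the barrier in electronic energy above the minimum at the reactant end of the path at B3LYP-D3(BJ)/def2-SVP in the gas phase was 16.9 kcal/mol too low.

I settle that and move on. Where on the path does the top stand? The transition state comes at 49% of the stretch of the path in which the bonds change. I keep the same four bonds in view at that saddle. 49% into the stretch of the path in which the bonds change, the electronic energy at B3LYP-D3(BJ)/def2-SVP in the gas phase stands at 68.9 kcal/mol above the minimum at the reactant end of the path; C2-C4 is 2.17 Å long (bond order 0.31), N9-H5 is 1.09 Å long (0.70), C6-C2 is 2.30 Å long (0.34), N5-H5 is 1.63 Å long (0.21). C2-C4 is longer here than the forecaster expected. Now the position of the saddle: the blind forecast that the transition state would be late holds: judged by how far the bond changes have come, the transition state is late.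

Do the bonds change together or one after the other? I take C2-C4 as my reference bond, the new bond of the ring. I compare the others with it one at a time. Along the path C6-C2 changes before C2-C4. Along the path N5-H5 changes before C2-C4. The two bonds to H5 come next. Along the path N5-H5 and N9-H5 change together. For the two breaking bonds, the blind forecast that N5-H5 would change before C6-C2 along the path has the numbers at the saddle leaning in its favour: they put N5-H5 ahead, though not by enough on every measure for a firm call. The forecast that the path would run in one stage holds: along the path the bonds change in one stage.

One stop remains, near the far end of the stretch. The ring bond C2-C4 and the hydrogen on N9 are what I look at there. 98% into the stretch of the path in which the bonds change, the electronic energy at B3LYP-D3(BJ)/def2-SVP in the gas phase stands at 52.1 kcal/mol above the minimum at the reactant end of the path; C2-C4 is 1.70 Å long (bond order 0.80), N9-H5 is 1.02 Å long (0.85), C6-C2 is 2.71 Å long (0.03), N5-H5 is 1.97 Å long (0.06). At 98% of that stretch the path is not yet at its end: the energy there lies 19.7 kcal/mol above the minimum at the product end of the path. The calculation finds a 32.4 kcal/mol reaction energy in electronic energy between the minima at the two ends of the path at B3LYP-D3(BJ)/def2-SVP in the gas phase.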